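As drawn, the reactant `C[CH2:6]O[C@H:5](C)[O:9]N` is an open chain in which one ether oxygen links the two reacting carbons. C5 carries a methyl group, that ether oxygen and O9, and O9 in turn bears an amino group. C6 is the methylene carbon of the ethoxy unit; it carries a methyl group, the same ether oxygen and the hydrogen H6. The products are `C[C@H:6]1O[C@@H:5]1C`, a ring of three atoms as drawn, and `N[OH:9]`. Four bonds are involved. C5-O9 breaks and C6-H6 breaks; O9-H6 forms and C5-C6 forms. The four named atoms C5, C6, H6 and O9 make up a ring of four atoms at the transition state.

What would one expect from these structures alone? The forecaster reasoned that the ether oxygen could stabilise positive charge on C5 as the bond to O9 stretches, with some further help expected from the methyl group. The forecaster thought that loss of the aminooxy oxygen should therefore be the trigger. The departing O9 was then expected to take H6 from C6. The forecaster argued that the two carbons could join only once C6 had given up its hydrogen. On this reasoning O9-H6 should form ahead of C5-C6, and the carbon-carbon bond should appear in a second stage of a path with a single barrier. The forecaster judged that the cleavage of a strong bond, the poor geometry for moving the hydrogen and the building of a small ring would make the step very costly, and that the help to the leaving group would compensate only in part. The forecaster also expected the transition state to lie late.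

Two conventions are needed to follow the computed path. For the energies, unless something else is named, an energy here is an electronic energy at B3LYP-D3(BJ)/def2-SVP in the gas phase, and a barrier is counted from the minimum at the reactant end of the path. For the bonds, bond orders are Wiberg bond orders in the IAO basis and charges are IAO charges.

The question of sequence begins with the leaving group, and here along the path C5-O9 changes before C5-C6. The same bond can be set against the hydrogen transfer: along the path C5-O9 changes before C6-H6. For the two bonds to H6, along the path C6-H6 and O9-H6 change together. Regarding the pair formed by the new bond to hydrogen and the ring-closing bond, the blind forecast that O9-H6 would change before C5-C6 along the path has the numbers leaning in its favour: they put O9-H6 ahead at the transition state, though not by enough on every measure for a firm call. On the number of stages, the forecast that the path would run in two stages does not hold: along the path the bonds change in one stage.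

Where does the top of the path lie, and where does H6 stand between C6 and O9 there? In the calculation, at 65% of the stretch of the path in which the bonds change the electronic energy at B3LYP-D3(BJ)/def2-SVP in the gas phase is 89.0 kcal/mol above the minimum at the reactant end of the path, with C5-C6 at 2.03 Å (bond order 0.25), O9-H6 at 1.22 Å (0.42), C6-H6 at 1.42 Å (0.45), C5-O9 at 2.53 Å (0.19). The blind forecast that the transition state would be late does not hold: judged by how far the bond changes have come, the transition state is central.

The height of the step comes out as a barrier of 89.0 kcal/mol in electronic energy above the minimum at the reactant end of the path at B3LYP-D3(BJ)/def2-SVP in the gas phase. A single-point energy on the same geometry yields a barrier of 94.1 kcal/mol in electronic energy above the minimum at the reactant end of the path at ωB97M-V/def2-TZVP//B3LYP-D3(BJ)/def2-SVP in the gas phase. Set against the computed value, the blind forecast of 68.0 kcal/mol for the barrier in electronic energy above the minimum at the reactant end of the path at B3LYP-D3(BJ)/def2-SVP in the gas phase came out 21.0 kcal/mol too low.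

What remains to look at is the product end, where the distance between the two ring carbons and the separation of O9 from C5 are of interest: at 99% of the stretch of the path in which the bonds change the electronic energy at B3LYP-D3(BJ)/def2-SVP in the gas phase is 44.9 kcal/mol above the minimum at the reactant end of the path, with C5-C6 at 1.57 Å (bond order 0.90), O9-H6 at 0.97 Å (0.78), C6-H6 at 1.88 Å (0.04), C5-O9 at 2.66 Å (0.02).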